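Bonds to make and break, read straight off the drawing: `CCC[C:3](=O)[N:8](C)/[C:7](C)=[N:9]/CC>>CCC[C:3](=O)[N:9](CC)/[C:7](C)=[N:8]/C`. The step drawn here, read from left to right, is a 1,3-shift of an acyl group between the two nitrogens of an amidine. C3-N9 forms and C3-N8 breaks. C3 is the carbonyl carbon of the acyl group; it holds a doubly bonded oxygen and a propyl chain, and it passes from N8 to N9. In the reactant, N8 has three single bonds: to C3, to a methyl group and to C7. C7 is the amidine carbon. It carries a methyl group and has a double bond to N9, and N9 carries an ethyl group. In the product, N9 has three single bonds: to C3, to its ethyl group and to C7. N8-C7 rises to a double bond and C7-N9 drops to a single bond. N8 keeps its methyl group as the substituent on the doubly bonded nitrogen. Reactant and product are neutral isomers, with no formal charge on any atom. All barriers rest on electronic energies from B3LYP-D3(BJ)/def2-SVP; no structure was relaxed in a solvent model: each such model acts on the gas-phase geometries as they are; the zero of every barrier is the reactant at its lowest located minimum. From the gas phase to a conductor-like polarizable continuum model of acetonitrile this step's barrier goes from 30.3 kcal/mol to 26.5 kcal/mol; that makes a shift of -3.8 kcal/mol. Taking the 86 counted steps of the class together, the median of the shifts is -2.1 kcal/mol, and -3.8 kcal/mol to -0.8 kcal/mol is the span of eight in ten; this step belongs to those counted and lies at the lower edge of that span. When a further step of the class is taken up, the barrier in the gas phase less 2.1 kcal/mol serves as the estimate of the one in the conductor-like model of acetonitrile; that estimate has a margin of 1.7 kcal/mol, the span's greatest distance from the median; the margin takes up the spread of the shift: how near a continuum model comes to a real solvent is another matter; more than half of the median shift is margin here (1.7 kcal/mol of 2.1 kcal/mol): the direction carries to a further step, the size much less so. Taking this step as the case, 30.3 kcal/mol less 2.1 kcal/mol is 28.2 kcal/mol; in the conductor-like model of acetonitrile the calculation finds 26.5 kcal/mol; the gap, 1.7 kcal/mol, lies inside the margin; with nothing taken off the gap would be 3.8 kcal/mol.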